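`CC(=O)[C:2](C)=[N+:5]=[N-:8].FC[C:9]#[CH:7]`

Look first at what sits on the reacting atoms. C2, the carbon of the diazo unit, carries a methyl group and an acetyl group, and N8 is the terminal nitrogen of that unit. On the alkyne, C9 carries a fluoromethyl group and C7 carries a hydrogen. The step as drawn is `CC(=O)[C:2](C)=[N+:5]=[N-:8].FC[C:9]#[CH:7]>>CC(=O)[C@:2]1(C)[N:5]=[N:8][C:9](CF)=[CH:7]1`. The step drawn here, read from left to right, is a 1,3-dipolar cycloaddition of a diazo compound to an alkyne. Bonds C2-C7 and N8-C9 form, and the product carries a ring of five atoms.

The forecaster reasoned that the acetyl group should stabilise the diazo compound and make it less reactive toward this alkyne. It reasoned that the methyl and acetyl groups on C2 should raise the barrier somewhat as that carbon turns quaternary. The forecaster argued that the linear alkyne would have to bend on the way up as well. For the overall energy, the forecaster reasoned that two new single bonds would be gained for one alkyne pi bond and the charge separation of the diazo group. It expected the lost help from the acetyl group and the new quaternary carbon to limit the energy released.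

Now the climb itself. What follows is electronic energy at ωB97M-V/def2-TZVP on geometries from B3LYP-D3(BJ)/def2-SVP in the gas phase, with each barrier counted from the separated molecules, wherever nothing else is named. The calculation finds a barrier that comes to 13.7 kcal/mol in electronic energy above the separated molecules at ωB97M-V/def2-TZVP//B3LYP-D3(BJ)/def2-SVP in the gas phase. On the height of this climb, the blind forecast of 18.0 kcal/mol for the barrier in electronic energy above the separated molecules at ωB97M-V/def2-TZVP//B3LYP-D3(BJ)/def2-SVP in the gas phase lies 4.3 kcal/mol over the calculated value.

The same saddle point can be quoted in other kinds of energy. First comes a barrier that comes to 14.6 kcal/mol in electronic energy with zero-point energy above the separated molecules at ωB97M-V/def2-TZVP//B3LYP-D3(BJ)/def2-SVP in the gas phase. The enthalpy of activation is the heat that must go in to bring the starting molecules up to the saddle point at constant pressure. For it, the calculation lands on a barrier that comes to 14.0 kcal/mol in enthalpy above the separated molecules at ωB97M-V/def2-TZVP//B3LYP-D3(BJ)/def2-SVP in the gas phase. Free energy comes next, with a barrier that comes to 27.3 kcal/mol in free energy (harmonic, 1 atm) above the separated molecules at ωB97M-V/def2-TZVP//B3LYP-D3(BJ)/def2-SVP in the gas phase. Treating the low modes after Grimme brings a barrier that comes to 27.6 kcal/mol in free energy (low modes after Grimme, 1 atm) above the separated molecules at ωB97M-V/def2-TZVP//B3LYP-D3(BJ)/def2-SVP in the gas phase. The change of standard state brings a barrier that comes to 25.5 kcal/mol in free energy (harmonic, 1 M) above the separated molecules at ωB97M-V/def2-TZVP//B3LYP-D3(BJ)/def2-SVP in the gas phase and a barrier that comes to 25.8 kcal/mol in free energy (low modes after Grimme, 1 M) above the separated molecules at ωB97M-V/def2-TZVP//B3LYP-D3(BJ)/def2-SVP in the gas phase.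

The method can be changed as well. Keeping the structures of the saddle point and of the minima on both sides as B3LYP-D3(BJ)/def2-SVP gave them, the barrier in electronic energy above the separated molecules in the gas phase is 10.6 kcal/mol at B3LYP-D3(BJ)/def2-SVP, 9.1 kcal/mol at B3LYP-D3(BJ)/6-31G(d), 11.9 kcal/mol at PBE0-D3(BJ)/def2-TZVP and 13.7 kcal/mol at ωB97M-V/def2-TZVP. Set against the method that made the geometries, going from B3LYP-D3(BJ)/def2-SVP to B3LYP-D3(BJ)/6-31G(d)//B3LYP-D3(BJ)/def2-SVP, in electronic energy in the gas phase, lowers the barrier, counted from the separated molecules, by 1.5 kcal/mol. In the same comparison, going from B3LYP-D3(BJ)/def2-SVP to PBE0-D3(BJ)/def2-TZVP//B3LYP-D3(BJ)/def2-SVP, in electronic energy in the gas phase, raises the barrier, counted from the separated molecules, by 1.3 kcal/mol.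

Then the product. The step delivers a -47.3 kcal/mol reaction energy in electronic energy between the minima at the two ends of the path at ωB97M-V/def2-TZVP//B3LYP-D3(BJ)/def2-SVP in the gas phase. Next stands a -42.7 kcal/mol reaction energy in electronic energy between the minima at the two ends of the path at B3LYP-D3(BJ)/def2-SVP in the gas phase. A third figure is a -51.7 kcal/mol reaction energy in electronic energy between the separate, relaxed molecules of the two sides at ωB97M-V/def2-TZVP//B3LYP-D3(BJ)/def2-SVP in the gas phase. The blind forecast of -32.0 kcal/mol for the reaction energy in electronic energy between the separate, relaxed molecules of the two sides at ωB97M-V/def2-TZVP//B3LYP-D3(BJ)/def2-SVP in the gas phase lies 19.7 kcal/mol over the calculated value.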